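Which bonds have to be made and which broken, between which labelled atoms, in `CO/[CH:3]=[CH:1]/[CH:4]=[CH2:5].CC[C:8]#[C:9]C(C)=O>>CC[C:8]1=[C:9](C(C)=O)[C@@H:3](OC)[CH:1]=[CH:4][CH2:5]1`?

As drawn, from left to right, this step is a Diels-Alder reaction with an alkyne as the dienophile. Turning an acyl group about its bond to the alkyne carbon can give more than one saddle point, and only one of them is given here, so its barrier is not shown to be the lowest; in a check of twelve reactions of ester and ketone alkynes (b3lyp-d3bj with def2-svp, three starts each, one group turned) two or three were found, the next about as high as the lowest on ten.

The bonds to be made are C5-C8 and C3-C9; no link between two atoms is broken outright, and what is lost lies in the multiple bonds. The diene is a chain of four carbons, C3, C1, C4 and C5, with double bonds C1-C3 and C4-C5. C3 carries a methoxy group and one hydrogen, and C5 is a methylene end. The dienophile is a ketone: C8 and C9 are the two carbons of its triple bond, C8 carrying an ethyl group and C9 an acetyl group. The product is one molecule, a six-membered carbon ring running C3, C1, C4, C5, C8, C9. C5 binds the ethyl-bearing C8, and C3 binds the acetyl-bearing C9, which puts the methoxy and acetyl groups on neighbouring ring atoms. C1-C3 and C4-C5 each drop to a single bond, C1-C4 rises to a double bond, and C8-C9 is now a double bond in the ring. C3 has become a stereocentre, drawn with one configuration, and C5 is now a ring methylene.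

Each reaction energy is taken between the separate, relaxed molecules of the two sides; electronic energies in the gas phase are used throughout; both levels are run on one set of geometries, from B3LYP-D3(BJ)/def2-SVP. From M06-2X/def2-TZVP to ωB97M-V/def2-TZVP this step's reaction energy goes from -53.0 kcal/mol to -56.8 kcal/mol; that is a shift of -3.8 kcal/mol. Over 393 counted steps of this class, the shift has a median of -3.6 kcal/mol, eight of ten from -4.7 kcal/mol to -2.4 kcal/mol; this step, not one of those counted, lies inside that span. With a further step of this class in hand, the estimate of the reaction energy at ωB97M-V/def2-TZVP is the value at M06-2X/def2-TZVP less 3.6 kcal/mol, allowing 1.2 kcal/mol, as far as that span reaches from the median; the margin is on the shift between the two levels alone, not on how accurate either level is. Worked on this step, -53.0 kcal/mol less 3.6 kcal/mol makes -56.6 kcal/mol; at ωB97M-V/def2-TZVP the calculation gives -56.8 kcal/mol, 0.2 kcal/mol away, inside the margin; the rule aside, 3.8 kcal/mol separates the value at M06-2X/def2-TZVP from the value at ωB97M-V/def2-TZVP.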